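Two bonds have to be made in `Cl[C:4]#[N+:6][N-:9]c1ccccc1.O=C(C(F)(F)F)[CH:3]=[CH2:1]>>O=C(C(F)(F)F)[C@H:3]1[C:4](Cl)=[N:6][N:9](c2ccccc2)[CH2:1]1`, C4-C3 and N9-C1, and no bond between two atoms has to be broken outright. The step drawn here, read from left to right, is a 1,3-dipolar cycloaddition of a nitrile imine to an alkene. The first reactant, `Cl[C:4]#[N+:6][N-:9]c1ccccc1`, has its reacting unit in the three atoms C4, N6 and N9. C4 carries a chlorine atom and no hydrogen, and it is joined by a triple bond to N6, which has a formal positive charge. N6 is joined by a single bond to N9, which has a formal negative charge and carries a phenyl ring. The second reactant, `O=C(C(F)(F)F)[CH:3]=[CH2:1]`, is a vinyl ketone. C1 is a terminal methylene carbon, joined by a double bond to C3. C3 bears one hydrogen and the carbonyl carbon of a ketone whose other substituent is a trifluoromethyl group. The new links pair the atoms in one way: C4 joins C3, the carbon that bears the ketone, and N9 joins C1, the methylene carbon. C4-N6 drops to a double bond, and C3-C1 drops to a single bond. N6 and N9 lose their formal charges, and the link between them is drawn single on both sides of the arrow. The product, `O=C([C@@H:3]1[CH2:1][N:9](c2ccccc2)[N:6]=[C:4]1Cl)C(F)(F)F`, holds a new five-membered ring of C1, C3, C4, N6 and N9. C4 keeps its chlorine, N9 its phenyl ring and C3 its ketone and one hydrogen, and C1 is now a ring methylene. C3 is a stereocentre, drawn as one enantiomer. The geometries come from B3LYP-D3(BJ)/def2-SVP; the barriers, electronic energies in the gas phase, count from the complex of the two partners. From the separated molecules this step's barrier at B3LYP-D3(BJ)/def2-SVP reads -5.9 kcal/mol: the minus sign means that the saddle point lies below them; they first bind to a complex 7.9 kcal/mol below them, and from that complex the barriers here are counted. One caution: in a basis of this size each partner borrows the other's basis functions once the two are close, which lowers the complex and the transition state by a few kcal/mol against the separated molecules (basis-set superposition). From B3LYP-D3(BJ)/def2-SVP to B3LYP-D3(BJ)/def2-TZVP this step's barrier goes from 2.0 kcal/mol to 2.8 kcal/mol: by +0.8 kcal/mol. That move has a median of +0.7 kcal/mol in its class (285 steps computed alike) and runs from +0.1 kcal/mol to +1.5 kcal/mol in eight of ten: this step lies inside that span. For a next step of this class computed alike: add the class's median to the barrier at B3LYP-D3(BJ)/def2-SVP and allow for 0.8 kcal/mol: in eight of ten or more of these steps the sum lay that near the barrier at B3LYP-D3(BJ)/def2-TZVP. This step's own sum, 2.7 kcal/mol, misses its barrier at B3LYP-D3(BJ)/def2-TZVP by 0.1 kcal/mol: within the allowance; with nothing added the two barriers lie 0.8 kcal/mol apart; this step is one of the 285 steps counted.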